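Notes for later, read straight off the drawing. In `C[C:2]#[N+:5][S-:6].COC[CH:7]=[C:1](C)C>>COC[C@@H:7]1[C:2](C)=[N:5][S:6][C:1]1(C)C` a methyl group sits on C2, a methoxymethyl group and one hydrogen sit on C7, and two methyl groups sit on C1.

The step drawn here, read from left to right, is a 1,3-dipolar cycloaddition of a nitrile sulfide to an alkene.

Take the molecules one at a time. The nitrile sulfide is a chain of three reacting atoms in a row, C2, N5 and S6, with a methyl group on the C2 end. C2 is triply bonded to N5, and N5 is singly bonded to S6. N5 carries a formal plus charge and S6 a formal minus charge. S6 is the end of the chain and has N5 as its one neighbour. The partner is an open-chain alkene whose double bond is C7-C1. Its two ends differ: C7 bears a hydrogen and the methoxymethyl group, and C1 bears two methyl groups and no hydrogen. The ether oxygen is joined to C7 through a methylene carbon and is a bystander in the drawing.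

Two bonds form, both between the two molecules: C2-C7 and S6-C1. So the methyl-bearing end of the chain is joined to the hydrogen-bearing alkene carbon, and the sulfur end to the dimethyl carbon. C7-C1 drops to a single bond. C2-N5, triple in the reactant, is a double bond in the product.

New in the product is a five-membered ring of C7, C2, N5, S6 and C1, with no formal charges left. C7 is now a stereocentre, drawn as one configuration.

Counted from the separated molecules; in this class two molecules meet at the saddle point; all at B3LYP-D3(BJ)/def2-SVP in the gas phase, the geometries and harmonic frequencies too.

The energy that vibrations keep at absolute zero, the zero-point energy, differs between starting point and saddle point: that difference is added.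

The barrier goes from 4.7 kcal/mol in electronic energy to 5.5 kcal/mol with zero-point energy: by +0.8 kcal/mol.

491 reactions of the class are counted: their median correction is +1.0 kcal/mol, and four of five run from +0.7 kcal/mol to +1.3 kcal/mol.

For a further reaction of the class: its electronic barrier plus 1.0 kcal/mol, margin 0.3 kcal/mol: enough in at least four of five counted reactions.

Here: 5.7 kcal/mol by the sum, 5.5 kcal/mol by the calculation: 0.2 kcal/mol apart, inside the margin.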